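`Clc1cccc([S@@:9]([S:1][CH3:5])=[O:3])c1`

As drawn, the sulfur S9 carries three groups: a chlorinated phenyl ring, the doubly bonded oxygen O3 and the sulfur S1. On that ring the chlorine stands meta to S9. S1 in turn holds a methyl group, whose carbon is C5 and which has H5 as one of its three hydrogens.

The step as drawn is `Clc1cccc([S@@:9]([S:1][CH3:5])=[O:3])c1>>[CH2:5]=[S:1].Clc1cccc([S:9][OH:3])c1`. The H5-O3 bond forms, while the H5-C5 bond and the S1-S9 bond break. C5-S1 rises to a double bond, and S9-O3 drops to a single bond. The two products are `C=S` and `OSc1cccc(Cl)c1`.

As drawn, from left to right, this step is a syn elimination of a thiosulfinate over five centres, giving a thiocarbonyl compound and a sulfenic acid.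

How high should the climb be, and where should the step end? The forecaster reasoned that a weak S1-S9 bond should make the cleavage cost less. The forecaster judged that the H5-C5 bond is strong and that the new carbon-sulfur pi bond is weak. It judged the height of the barrier from the balance of these three bonds. The forecaster argued that the thiocarbonyl product is a poor pi system. It expected the fragmentation to be uphill in electronic energy on that account.

What, then, is the height of the saddle point? Unless the sentence names something else, read every energy as electronic energy at ωB97M-V/def2-TZVP on geometries from B3LYP-D3(BJ)/def2-SVP in the gas phase and every barrier as measured from the reactant at its lowest located minimum. The calculation finds a barrier of 29.8 kcal/mol at ωB97M-V/def2-TZVP//B3LYP-D3(BJ)/def2-SVP in the gas phase, in electronic energy, above the reactant at its lowest located minimum. The blind forecast of 31.0 kcal/mol for the barrier in electronic energy above the reactant at its lowest located minimum at ωB97M-V/def2-TZVP//B3LYP-D3(BJ)/def2-SVP in the gas phase turned out 1.2 kcal/mol too high, which counts as a hit.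

What does the same saddle point cost in other kinds of energy? Zero-point energy is the vibrational energy that a molecule keeps even in its lowest state. With this term included, the step shows a barrier of 26.4 kcal/mol at ωB97M-V/def2-TZVP//B3LYP-D3(BJ)/def2-SVP in the gas phase, in electronic energy with zero-point energy, above the reactant at its lowest located minimum. Enthalpy comes next, with a barrier of 26.0 kcal/mol at ωB97M-V/def2-TZVP//B3LYP-D3(BJ)/def2-SVP in the gas phase, in enthalpy, above the reactant at its lowest located minimum. The harmonic treatment of free energy brings a barrier of 26.7 kcal/mol at ωB97M-V/def2-TZVP//B3LYP-D3(BJ)/def2-SVP in the gas phase, in free energy (harmonic, 1 atm), above the reactant at its lowest located minimum. The low modes after Grimme bring a barrier of 26.8 kcal/mol at ωB97M-V/def2-TZVP//B3LYP-D3(BJ)/def2-SVP in the gas phase, in free energy (low modes after Grimme, 1 atm), above the reactant at its lowest located minimum.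

Does the standard state matter? The harmonic treatment at the other standard state stands at a barrier of 26.7 kcal/mol at ωB97M-V/def2-TZVP//B3LYP-D3(BJ)/def2-SVP in the gas phase, in free energy (harmonic, 1 M), above the reactant at its lowest located minimum. The treatment of low modes at that standard state stands at a barrier of 26.8 kcal/mol at ωB97M-V/def2-TZVP//B3LYP-D3(BJ)/def2-SVP in the gas phase, in free energy (low modes after Grimme, 1 M), above the reactant at its lowest located minimum.

Where does the step lead? The path carries a 22.3 kcal/mol reaction energy at ωB97M-V/def2-TZVP//B3LYP-D3(BJ)/def2-SVP in the gas phase, in electronic energy, between the minima at the two ends of the path. The same path carries a 12.6 kcal/mol reaction energy at B3LYP-D3(BJ)/def2-SVP in the gas phase, in electronic energy, between the minima at the two ends of the path. The two sides show a 25.9 kcal/mol reaction energy at ωB97M-V/def2-TZVP//B3LYP-D3(BJ)/def2-SVP in the gas phase, in electronic energy, between the separate, relaxed molecules of the two sides. The blind forecast of 20.0 kcal/mol for the reaction energy in electronic energy between the separate, relaxed molecules of the two sides at ωB97M-V/def2-TZVP//B3LYP-D3(BJ)/def2-SVP in the gas phase turned out 5.9 kcal/mol too low.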